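`CCOC(=O)[C@@H:2](C)[c:5]1[n:8][o:4][c:3](=O)[o:6]1`

One bond has to be made and three have to be broken: C2-N8 forms, and C2-C5, N8-O4 and C3-O6 break. In the same step, C5-O6 rises to a double bond and O4-C3 rises to a double bond. With its atoms labelled, the reaction reads `CCOC(=O)[C@@H:2](C)[c:5]1[n:8][o:4][c:3](=O)[o:6]1>>CCOC(=O)[C@@H:2](C)[N:8]=[C:5]=[O:6].O=[C:3]=[O:4]`.

The reactant is `CCOC(=O)[C@@H:2](C)[c:5]1[n:8][o:4][c:3](=O)[o:6]1`. It is a single molecule with a five-membered ring that holds two carbons, two oxygens and one nitrogen. Going round the ring, the atoms are C5, N8, O4, C3 and O6, and O6 closes back onto C5. C5 is drawn with a double bond to N8. C3 lies between the two ring oxygens and carries a carbonyl oxygen outside the ring. C5 is the one ring atom that bears a carbon side chain, and that chain is attached through C2. C2 is a stereocentre with four different groups: a hydrogen, a methyl group, the ethyl ester group and the ring at C5. The ester group is bound to C2 through its carbonyl carbon, and its ethyl group sits on the single-bonded oxygen.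

There are two products, `CCOC(=O)[C@@H:2](C)[N:8]=[C:5]=[O:6]` and `O=[C:3]=[O:4]`. The first is an isocyanate, and it keeps C2, N8, C5 and O6: N8 is doubly bonded to C5, and C5 is doubly bonded to O6. The hydrogen, the methyl group and the ethyl ester group all remain on C2. N8 stands in the position that C5 held, and the drawn configuration at C2 is kept. The second product is carbon dioxide, made up of C3, O4 and the former carbonyl oxygen of the ring. Neither product contains a ring.

As drawn, this reaction is a loss of carbon dioxide from a dioxazolone to an isocyanate (the Lossen type); a card of that class is counted over 32 such reactions that we have computed ourselves, each with a path that joins its two ends; all of them start from a 1,4,2-dioxazol-5-one whose group at position 3 is bound through a saturated carbon or is a 2-bromophenyl, 2-furyl, oxazol-2-yl or pyridin-3-yl group, and have 7 to 13 non-hydrogen atoms in all; of this reaction the same holds, and the card was counted without it. The level is ωB97M-V/def2-TZVP//B3LYP-D3(BJ)/def2-SVP in the gas phase, the energies are electronic, and a barrier counts from the minimum at the reactant end of the path. The card's median barrier, 42.3 kcal/mol, serves as the estimate for this reaction; eight of ten of the card's barriers lie between 41.5 kcal/mol and 43.8 kcal/mol. Tried on its own members, each left out in turn, the median of the others misses the calculated barrier by 1.2 kcal/mol on the mean; 88% of these estimates lie within two kcal/mol. For this reaction the calculation gives a barrier of 41.8 kcal/mol. This barrier lies inside the span in which eight of ten of the card's barriers lie. The estimate missed by 0.5 kcal/mol, too high; that is smaller than the card's mean error of 1.2 kcal/mol. At the saddle point, for C2-N8 eight of ten of the card's reactions have 2.16 Å to 2.29 Å; their median, the estimate, is 2.21 Å, and the calculation gives 2.22 Å, 0.01 Å from it; for C2-C5 eight of ten of the card's reactions have 1.53 Å to 1.62 Å; their median, the estimate, is 1.57 Å, and the calculation gives 1.57 Å, 0.00 Å from it; for N8-O4 eight of ten of the card's reactions have 1.92 Å to 1.96 Å; their median, the estimate, is 1.93 Å, and the calculation gives 1.92 Å, 0.01 Å from it; for C3-O6 eight of ten of the card's reactions have 2.15 Å to 2.25 Å; their median, the estimate, is 2.19 Å, and the calculation gives 2.20 Å, 0.01 Å from it. Judged by how far the bond changes have come, the transition state is central.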